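`c1ccc([C:6]2=[C:3](C3CCC3)[C:2](=[O:8])[C:4](=[O:5])[O:1]2)cc1>>[O+:5]#[C-:4].c1ccc([C:6](=[O:1])[C:3](C2CCC2)=[C:2]=[O:8])cc1`

`O=C[C:3]1=[C:6](c2ccccc2)[O:1][C:4](=[O:5])[C:2]1=[O:8]>>O=C[C:3]([C:6](c1ccccc1)=[O:1])=[C:2]=[O:8].[C-:4]#[O+:5]`

The two reactions drawn here belong to one class: read from left to right, each is a loss of carbon monoxide from a furan-2,3-dione to an alpha-oxoketene.

One group separates the two structures: the cyclobutyl member carries a saturated ring of four carbons on C3, and the formyl member carries an aldehyde group on that same atom. Everything else in the two reactants is the same. Each reactant is built on a five-membered ring of one oxygen and four carbons. Going round it from the ring oxygen, the atoms are O1, C4, C2, C3 and C6, and C6 closes back onto O1. C4 carries O5 and is bonded to O1, which makes that part of the ring a cyclic ester. C2 carries O8 as a ketone. C3 and C6 share the ring's carbon-carbon double bond, and C6 also holds a phenyl group.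

No new bond is drawn in either reaction. O1-C4 and C4-C2 break. C4 is cut out of the ring and leaves with O5 as carbon monoxide, and the ring opens into a chain. C3-C6 drops to a single bond. O1-C6 rises to a double bond, C2-C3 rises to a double bond, and C4-O5 rises to a triple bond. The changed group belongs to neither broken bond: it stands on C3, the neighbour of C2, and C2 is an atom that loses a bond. The second product is the open chain, with a phenyl ketone at C6 and O1, the ketene unit at C2 and O8, and the cyclobutyl or formyl group still on C3 between them.

The energies at both levels rest on the geometries optimised at B3LYP-D3(BJ)/def2-SVP; the numbers compared are electronic energies in the gas phase; either member's barrier starts from the reactant at its lowest located minimum; a gap is called only where it is larger than 1.0 kcal/mol.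

At B3LYP-D3(BJ)/def2-SVP the calculation gives 34.2 kcal/mol for the cyclobutyl member and 32.7 kcal/mol for the formyl member, a gap of 1.5 kcal/mol with the formyl member as the lower.

For the cyclobutyl member the barrier at ωB97M-V/def2-TZVP is 32.2 kcal/mol, for the formyl member it is 28.8 kcal/mol, a gap of 3.4 kcal/mol with the formyl member as the lower.

From B3LYP-D3(BJ)/def2-SVP to ωB97M-V/def2-TZVP the cyclobutyl member's barrier moves by -2.0 kcal/mol and the formyl member's by -3.9 kcal/mol: the gap (the formyl member's barrier less the cyclobutyl member's) goes from -1.5 kcal/mol to -3.4 kcal/mol and so moves by 1.9 kcal/mol.

For the 365 pairs counted in this class, which 258 reactions make up, the sizes of the moves have these medians: 0.7 kcal/mol for a barrier, 0.5 kcal/mol for a gap; for eight of ten gaps the move is 1.8 kcal/mol or less; of the 208 pairs whose gap is called at B3LYP-D3(BJ)/def2-SVP, the order at ωB97M-V/def2-TZVP is the same in 181, the reverse in 2 and too close to call in 25; this pair is one of those counted.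

Should a further pair of this class come up, carry the gap over from B3LYP-D3(BJ)/def2-SVP to ωB97M-V/def2-TZVP unchanged and allow 1.8 kcal/mol, which covers eight cases of ten; against a gap's 0.5 kcal/mol, a barrier's own median move is 0.7 kcal/mol: more, but not twice as much; none of these numbers says how accurate either level is.

With 1.9 kcal/mol, the move of this pair's gap lies beyond the allowance of 1.8 kcal/mol; and the order stands: the lower barrier is the formyl member's at B3LYP-D3(BJ)/def2-SVP and at ωB97M-V/def2-TZVP.

How often such an estimate holds was counted on some computed cases of the class; for further cases it may hold less often.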